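What has to happen in `Cl[C:5]1=[C:1](C2CCC2)[C@H:3]2CC[C@@H:8]1[C:6]2=[O:7]>>[O+:7]#[C-:6].Cl[C:5]1=[CH:8]CC[CH:3]=[C:1]1C1CCC1`, and how high is the barrier to it?

Two bonds have to break, C8-C6 and C3-C6, and no pair of atoms that starts apart ends up joined. Both of those bonds run to the same atom, the carbonyl carbon C6, so the step takes C6 and its oxygen O7 out of the molecule as carbon monoxide, `[C-:6]#[O+:7]`. Look at what C6 holds together. The reactant `[O:7]=[C:6]1[C@H:8]2CC[C@@H:3]1[C:1](C1CCC1)=[C:5]2Cl` is a bicyclic ketone: a six-membered carbon ring, made of C5, C1, C3, two methylene carbons and C8, is spanned across C3 and C8 by the one-atom bridge C6. C3 and C8 are the bridgeheads, and each bears one hydrogen. The six-membered ring also holds one double bond, C5-C1, with a chlorine on C5 and a cyclobutyl group on C1.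

Now count the bonds at each ring atom. Once C6 has left, C3 and C8 each lack one bond. C3 is bonded to C1 and C8 is bonded to C5, and those two carbons share the double bond. That double bond supplies both: C5-C1 drops to a single bond, C1-C3 rises to a double bond, and C8-C5 rises to a double bond. The ring stays six-membered and now holds two double bonds joined through C5-C1, in `Cl[C:5]1=[CH:8]CC[CH:3]=[C:1]1C1CCC1`. The chlorine stays on C5, the cyclobutyl group stays on C1, and the two methylene carbons and the cyclobutane ring keep all their bonds. In the departing fragment, C6-O7, drawn double in the ketone, is drawn triple in carbon monoxide. One molecule goes in and two come out.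

Each number in a solvent rests on single points at the gas-phase geometries, in electronic energy at B3LYP-D3(BJ)/def2-SVP, and is set against the gas phase; the barrier is counted from the minimum at the reactant end of the path; up to 0.5 kcal/mol counts as about the same. For this loss of carbon monoxide the calculation arrives at a barrier of 34.1 kcal/mol in the gas phase. In acetonitrile the conductor-like model raises the barrier by 1.8 kcal/mol and SMD raises it by 2.8 kcal/mol. In toluene the conductor-like model raises the barrier by 1.0 kcal/mol and SMD raises it by 2.1 kcal/mol. Of the two solvents in the conductor-like model, acetonitrile gives the higher barrier, by 0.8 kcal/mol. By charge is meant the IAO charge. The labelled atoms are C1 and C5 of the drawn ring double bond, the bridgeheads C3 and C8, and the carbonyl pair C6 and O7; at them C8-C6 and C3-C6 break, C8-C5 and C1-C3 rise to double bonds, C5-C1 drops to a single bond, and C6-O7 goes from double to triple as drawn. At the transition state the labelled atoms bear 0.42 e less charge, signs aside, than at the reactant end of the path. In every 100 steps computed alike whose labelled atoms bear over 0.10 e less charge, signs aside, at the transition state, acetonitrile in the conductor-like model lowers the barrier in 31, raises it in 34 and leaves it about the same in 35: this step belongs to the 34 with the higher barrier; in SMD acetonitrile raises this step's barrier.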